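`COC(=O)[N:6]=[N+:2]=[N-:4].COCC[C:3]#[CH:8]>>COCC[c:3]1[n:6](C(=O)OC)[n:2][n:4][cH:8]1`

`COC(=O)[N:6]=[N+:2]=[N-:4].c1cc(C[C:3]#[CH:8])co1>>COC(=O)[n:6]1[n:2][n:4][cH:8][c:3]1Cc1ccoc1`

Taken from left to right as drawn, each of the two reactions is a 1,3-dipolar cycloaddition of an azide to an alkyne.

The single change between the two structures is one group in the alkyne: the methoxymethyl member has a methoxymethyl group where the 3-furyl member has a 3-furyl group. The left-hand side of both reactions holds two molecules. One is the same azide in both: a chain of three nitrogen atoms, N6, N2 and N4, with a methyl ester group on N6, a formal positive charge on N2 and a formal negative charge on N4. The other is a terminal alkyne, with a triple bond between C3 and C8, a hydrogen on C8 and a methylene carbon on C3. The right-hand side holds one molecule, built around a five-membered ring of three nitrogen atoms and two carbon atoms. Two bonds are new there, N6-C3 and N4-C8, and they close this ring, whose atoms run N6, N2, N4, C8, C3. The triple bond is gone, with C3 and C8 now ring neighbours, and the formal charges on N2 and N4 are gone as well. The changed group sits on the methylene carbon attached to C3: on the left-hand side C3 is an alkyne carbon, on the right-hand side a ring carbon bonded to N6. The group thus stands two bonds from C3 on both sides, neither on an atom whose bonds change nor next to one.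

For both members the reaction energy is taken between the separate, relaxed molecules of the two sides, right-hand side less left-hand side; neither the kind of energy nor the medium changes: each number is an electronic reaction energy in the gas phase; structures are not part of the comparison: reactants and products are those optimised at B3LYP-D3(BJ)/def2-SVP for both levels; lower means more negative or less positive, and a lower member is named only where the two differ by more than 1.0 kcal/mol. The methoxymethyl member's reaction energy at M06-2X/def2-TZVP amounts to -62.5 kcal/mol, the 3-furyl member's to -64.4 kcal/mol: the 3-furyl member is lower in reaction energy by 1.9 kcal/mol. For the reaction energy at ωB97M-V/def2-TZVP the calculation returns -66.5 kcal/mol for the methoxymethyl member and -68.1 kcal/mol for the 3-furyl member; the difference comes to 1.6 kcal/mol, and the lower value belongs to the 3-furyl member. On paper, the 3-furyl member's reaction forwards and the methoxymethyl member's backwards add up to an exchange, whose energy is the 3-furyl member's reaction energy less the methoxymethyl member's. The shifts from M06-2X/def2-TZVP to ωB97M-V/def2-TZVP are -4.0 kcal/mol (the methoxymethyl member) and -3.7 kcal/mol (the 3-furyl member); the difference reads -1.9 kcal/mol at M06-2X/def2-TZVP and -1.6 kcal/mol at ωB97M-V/def2-TZVP and so changes by 0.3 kcal/mol. For 697 counted pairs from 504 reactions of the class, a pair's difference changes by a median of 0.2 kcal/mol, against 3.5 kcal/mol for a reaction energy alone, both as sizes; in eight pairs out of ten the change is 0.4 kcal/mol or less; for the 469 pairs that can be ranked at M06-2X/def2-TZVP, the ranking at ωB97M-V/def2-TZVP is the same in 432, reversed in none and too close to call in 37; this pair was itself counted for the class. In the case of one more pair from this class, no correction is applied: the difference at M06-2X/def2-TZVP is taken over at ωB97M-V/def2-TZVP, and eight times out of ten that misses by 0.4 kcal/mol or less; in 432 of the 469 ranked pairs the lower member stays the same; a difference changes by 0.2 kcal/mol in the median, a reaction energy on its own shifts by 3.5 kcal/mol: at least twice as much; the 0.4 kcal/mol reflects how the differences scatter, not how accurate either level is. In this pair the difference changes by 0.3 kcal/mol, within the rule's 0.4 kcal/mol; the 3-furyl member stays the lower member, at M06-2X/def2-TZVP and at ωB97M-V/def2-TZVP.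

How often such an estimate holds was counted on some computed cases of the class; for further cases it may hold less often.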